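The reaction as drawn is `c1(nc(C)nc2c1cc(CN(c1cc(C(F)(F)F)ccc1)C[C:7]#[CH:2])cc2)S.C1CCCCC1[N:5]=[N+:1]=[N-:4]>>Sc1nc(nc2ccc(CN(C[c:7]3[cH:2][n:4][n:1][n:5]3C3CCCCC3)c3cc(C(F)(F)F)ccc3)cc21)C`. On the left stand two molecules. The substrate carries a terminal alkyne, in which C2 bears the hydrogen and C7 bears a methylene group joined to a tertiary amine nitrogen. That nitrogen also carries a trifluoromethyl-substituted phenyl ring and a second methylene group linked to a fused ring system with thiol and methyl groups. In the cyclohexyl azide, N5 bears the cyclohexyl ring, N1 is the central nitrogen and N4 is the terminal nitrogen. On the right, a C2-N4 bond and a C7-N5 bond have formed, and the alkyne carbons and the azide nitrogens lie in one triazole ring.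

The reaction is a cycloaddition of an azide to a terminal alkyne that gives the 1,5-triazole.

The forecaster was given the drawings, the bonds that change, the method and what was asked, and no number. The forecaster judged that the alkyne would be unactivated because it carries only an aminomethyl-type substituent. It reasoned that the amine nitrogen would exert a weak inductive pull and little else. The forecaster assumed that the remote fused ring system would act as a spectator. The azide was thought to be a plain alkyl azide, neither strongly electron-poor nor electron-rich. The forecaster expected the barrier to be the usual one for such a pair, set mainly by the cost of bending both the azide and the alkyne. It reasoned that a small penalty would come on top, because this regiochemistry places the cyclohexyl group beside the methylene group on C7. For the transition state, the forecaster expected the cyclohexyl group and the substituent on C7 to keep C7-N5 long. It also assumed that the substituted nitrogen would be the less advanced terminus. The forecaster expected C2-N4 to be the shorter forming bond, and it expected C7-N5 to be the longer.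

The origin of the energies and geometries is a neural network potential, OrbMol v2. The potential approximates ωB97M-V with def2-TZVPD. Energies and geometries both include a correction from a small network trained on related steps at the potential's target DFT level. Counting starts at the complex of the two partners, with gas-phase electronic energy.

The energy needed to reach the transition state comes out as a barrier of 25.1 kcal/mol. The blind guess of 22.0 kcal/mol for the barrier came out 3.1 kcal/mol too low. The overall step has an energy of reaction of -66.5 kcal/mol, from start to end of the path. The two new bonds of the product show a C2-N4 length of 1.36 Å at the path's end and C7-N5 measuring 1.35 Å in the path's last minimum. Just one starting arrangement and conformer of the partners was followed.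

The remaining questions concern the saddle point. GFN2-xTB supplied both the charges and the Wiberg bond orders. The alkyne unit there has a C2-C7 bond order of 2.56 in the transition structure. The azide unit has an N5-N1 bond order of 1.47 and an N1-N4 bond order of 2.05. The two forming bonds carry a C2-N4 bond order of 0.30 and a C7-N5 bond order of 0.25.

Their distances complete the geometry. The computed structure shows C2-N4 of length 2.10 Å at the saddle. The guess of 2.09 Å for C2-N4 proved 0.01 Å too short. For the bond to the substituted nitrogen, the computed geometry has C7-N5 at 2.14 Å at the saddle. The guess of 2.30 Å for C7-N5 lay 0.16 Å too long.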